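In `C[C:3](C)=[C:2]=O.CC(C)[CH:4]=[C:9]=O>>CC(C)[C@@H:4]1[C:2](=O)[C:3](C)(C)[C:9]1=O`, C3 carries two methyl groups and C4 carries an isopropyl group and a hydrogen. C2 and C9 are the central carbons of the two ketenes, each doubly bonded to oxygen. The step drawn here, read from left to right, is a [2+2] cycloaddition of two ketenes to a cyclobutane-1,3-dione. The new bonds are C3-C9 and C2-C4. C3-C2 drops to a single bond, and C4-C9 drops to a single bond. The product holds a four-membered ring with two carbonyl groups across from one another.

The forecaster reasoned that the two methyl groups on C3 should make this ketene a good donor and lower the barrier. The forecaster thought the isopropyl group on C4 would slightly counteract this as the ring closes. The forecaster judged that substituted ketenes should pair up under mild conditions. The forecaster reasoned that trading two carbon-carbon pi bonds for two sigma bonds should bring a large net gain, and that paying for the small ring should take back a good part of it. The forecaster thought the substituents on C3 and C4 would add some repulsion. A clearly downhill step was expected.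

What follows is electronic energy at ωB97M-V/def2-TZVP on geometries from B3LYP-D3(BJ)/def2-SVP in the gas phase wherever nothing else is named, with each barrier counted from the separated molecules. The calculation finds a barrier in electronic energy above the separated molecules at ωB97M-V/def2-TZVP//B3LYP-D3(BJ)/def2-SVP in the gas phase that comes to 15.2 kcal/mol. Concerning the climb, the blind forecast of 23.0 kcal/mol for the barrier in electronic energy above the separated molecules at ωB97M-V/def2-TZVP//B3LYP-D3(BJ)/def2-SVP in the gas phase was 7.8 kcal/mol too high. The whole step, from the two ketenes to the ring, comes with a reaction energy in electronic energy between the separate, relaxed molecules of the two sides at ωB97M-V/def2-TZVP//B3LYP-D3(BJ)/def2-SVP in the gas phase that comes to -32.5 kcal/mol. The blind forecast of -24.0 kcal/mol for the reaction energy in electronic energy between the separate, relaxed molecules of the two sides at ωB97M-V/def2-TZVP//B3LYP-D3(BJ)/def2-SVP in the gas phase was 8.5 kcal/mol too high.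

The separated molecules are one starting point of the count. The other starting point, the complex at the reactant end of the path, brings a barrier in electronic energy above the complex of the two partners at ωB97M-V/def2-TZVP//B3LYP-D3(BJ)/def2-SVP in the gas phase that comes to 19.4 kcal/mol. The level on which the geometries were optimised offers the same comparison. Counted from the complex of the two partners the barrier in electronic energy at B3LYP-D3(BJ)/def2-SVP in the gas phase is 6.0 kcal/mol higher than counted from the separated molecules. The depth of the complex is no sharp number here: in a double-zeta basis close partners borrow each other's basis functions, and that lowers both the complex and the transition state by a few kcal/mol against the separated molecules.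

The next question is the level of theory, with the geometries held fixed. The barrier in electronic energy above the separated molecules in the gas phase, always with the saddle point and the minima on both sides as optimised at B3LYP-D3(BJ)/def2-SVP, comes to 11.8 kcal/mol at B3LYP-D3(BJ)/def2-SVP, 17.7 kcal/mol at B3LYP/6-31G(d), 15.0 kcal/mol at B3LYP-D3(BJ)/def2-TZVP and 15.2 kcal/mol at ωB97M-V/def2-TZVP. Set against B3LYP-D3(BJ)/def2-SVP, B3LYP/6-31G(d)//B3LYP-D3(BJ)/def2-SVP raises the barrier, counted from the separated molecules, by 6.0 kcal/mol, both in electronic energy in the gas phase. Along the same line of comparison, set against B3LYP-D3(BJ)/def2-SVP, B3LYP-D3(BJ)/def2-TZVP//B3LYP-D3(BJ)/def2-SVP raises the barrier, counted from the separated molecules, by 3.2 kcal/mol, both in electronic energy in the gas phase.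

Two solvents enter last, each through two continuum models. Going from the gas phase to a conductor-like polarizable continuum model of acetonitrile at B3LYP-D3(BJ)/def2-SVP, in electronic energy, lowers the barrier, counted from the separated molecules, by 4.7 kcal/mol, and going from the gas phase to the SMD (solvation model based on density) continuum model of acetonitrile at B3LYP-D3(BJ)/def2-SVP, in electronic energy, lowers the barrier, counted from the separated molecules, by 4.4 kcal/mol. For the second solvent, going from the gas phase to a conductor-like polarizable continuum model of toluene at B3LYP-D3(BJ)/def2-SVP, in electronic energy, lowers the barrier, counted from the separated molecules, by 2.4 kcal/mol, and going from the gas phase to the SMD (solvation model based on density) continuum model of toluene at B3LYP-D3(BJ)/def2-SVP, in electronic energy, lowers the barrier, counted from the separated molecules, by 1.3 kcal/mol.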